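The forecaster pictured a very reactive dipole meeting an unactivated alkyne, and it reasoned that the methylene end of that dipole should be strongly nucleophilic. Let us put the drawing on the board and read it slowly: `Fc1ccc([C:7]#[N+:9][CH2-:8])cc1.c1coc(C[C:2]#[CH:5])n1>>Fc1ccc([C:7]2=[N:9][CH2:8][C:2](Cc3ncco3)=[CH:5]2)cc1`. The step drawn here, read from left to right, is a 1,3-dipolar cycloaddition of a nitrile ylide to an alkyne. Partner A is `[CH2-:8][N+:9]#[C:7]c1ccc(F)cc1`, which bears C7, C8 and N9, and partner B is `[CH:5]#[C:2]Cc1ncco1`, which bears C2 and C5.

What can we read off the structures alone? C7 carries the fluorophenyl ring and is joined to N9, and N9 holds the methylene carbon C8, which bears the formal negative charge. N9 bears the formal positive charge. In the alkyne, C2 is the internal carbon and holds the oxazolylmethyl group, while C5 is the terminal carbon with its one hydrogen. Two bonds form, C7-C5 and C8-C2. The product has a five-membered ring, and we see that the alkyne carbons stand joined there by a double bond, and that C7-N9 has also dropped from a triple to a double bond.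

Now let us follow the forecaster a little further. The forecaster reasoned that C8 should attack C2 with the greater drive, so C8-C2 should be the shorter forming bond at the transition state. It reasoned that C7-C5 would stay the longer of the two. The forecaster argued that an alkyne with no withdrawing group should make for a taller barrier than an electron-poor partner would, but that the reactive dipole and a strongly exothermic closure should keep it in check. The forecaster concluded that a high-energy dipole and a strongly downhill reaction should place the transition state early. It would then commit itself to a figure for the barrier and for each of the two lengths.

Let us now go to the saddle point of the calculation, which has a single imaginary frequency of 330i cm-1. At the end of the dipole that holds the aryl ring, the optimised structure has C7-C5 at 2.46 Å at the transition state; the forecast of 2.40 Å for C7-C5 came out 0.06 Å too short, which counts as a hit. At the methylene end we write down C8-C2 at 2.49 Å. The forecast of 2.25 Å for C8-C2 came out 0.24 Å too short. For scale, we put beside these C7-C5 at 1.48 Å at the product end of the path and C8-C2 at 1.50 Å.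

How far have the new bonds come at the saddle point? Bond orders are Wiberg bond orders in the IAO basis and charges are IAO charges, at B3LYP-D3(BJ)/def2-SVP. On that scale we find a C7-C5 bond order of 0.21 at the transition state and a C8-C2 bond order of 0.20. On average the two forming bonds stand at 19% of their change in bond order. The blind forecast that the transition state would be early holds: the saddle point is early. Looking at the two bonds side by side, at the transition state, C8-C2 and C7-C5 are about equally far along, with a synchronicity of 0.98 at the transition state. The path runs in one stage. The bonds already present in the partners show a C5-C2 bond order of 2.65 at the transition state and a C8-N9 bond order of 1.49.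

Let us look next at the motion of the atoms at the saddle point. Of the stretching of the two forming bonds in the imaginary mode, C7-C5 makes up 25%, and of the stretching of the two forming bonds in the imaginary mode, C8-C2 makes up 75%.

What about charge? Between the two molecules, partner A has given up 0.11 e of charge at the transition state, and partner B has taken up 0.11 e of charge at the transition state. Atom by atom, we write C7 as going from a charge of -0.12 e on C7 at the reactant end of the path to a charge of 0.01 e on C7 at the transition state. For the methylene carbon the pair runs from a charge of -0.27 e on C8 at the reactant end of the path to a charge of -0.24 e on C8 at the transition state.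

We turn to the frontier orbitals of the separate molecules. The gap from the HOMO of partner A to the LUMO of partner B at B3LYP-D3(BJ)/def2-SVP, 5.3 eV, and the gap from the HOMO of partner B to the LUMO of partner A at B3LYP-D3(BJ)/def2-SVP, 5.3 eV, are about the same.

Now we need energies on the board. The level is PBE0-D3(BJ)/def2-TZVP//B3LYP-D3(BJ)/def2-SVP in the gas phase and the energies are given in electronic energy, unless something else is named; a barrier is counted from the separated molecules. For the whole step the calculation has a reaction energy of -101.2 kcal/mol in electronic energy between the separate, relaxed molecules of the two sides at PBE0-D3(BJ)/def2-TZVP//B3LYP-D3(BJ)/def2-SVP in the gas phase. Bending each molecule into its saddle-point shape has a price, and the electronic distortion energy of partner A at B3LYP-D3(BJ)/def2-SVP in the gas phase, 9.4 kcal/mol, is larger than that of partner B, 7.5 kcal/mol. Across from that price we write an electronic interaction energy of -12.5 kcal/mol between the two distorted partners at the transition state at B3LYP-D3(BJ)/def2-SVP in the gas phase.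

That leaves the climb itself. We start with a 4.5 kcal/mol barrier in electronic energy above the separated molecules at B3LYP-D3(BJ)/def2-SVP in the gas phase. Beside it goes a 5.4 kcal/mol barrier in electronic energy above the separated molecules at PBE0-D3(BJ)/def2-TZVP//B3LYP-D3(BJ)/def2-SVP in the gas phase. The blind forecast of 13.0 kcal/mol for the barrier in electronic energy above the separated molecules at PBE0-D3(BJ)/def2-TZVP//B3LYP-D3(BJ)/def2-SVP in the gas phase came out 7.6 kcal/mol too high.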